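As drawn in `N#C[C:2]1=[C:9](C#N)[C@:10]2(c3cccc(Cl)c3)[CH:5]=[CH:1][C@H:11]1[CH2:3][CH2:7]2>>N#C[c:2]1[c:9](C#N)[c:10](-c2cccc(Cl)c2)[cH:5][cH:1][cH:11]1.[CH2:3]=[CH2:7]`, a cyano group sits on C2 and another on its neighbour C9, a meta-chlorophenyl group sits on the bridgehead C10, and the other bridgehead, C11, carries a hydrogen. Three bridges of two carbons each run between C10 and C11. One bridge is the double bond C9-C2, with C9 on C10 and C2 on C11. Another is the double bond C1-C5, with a hydrogen on each carbon, C5 on C10 and C1 on C11. The remaining bridge is the pair of methylene groups C3 and C7, with C7 on C10 and C3 on C11. Any two of these bridges close a six-membered ring with the two bridgeheads.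

The right-hand side of the drawing shows what leaves. The ethylene there is C3 and C7, taken out of the cage as one molecule. Two bonds break, C10-C7 and C11-C3, and C3-C7 rises to a double bond. The ring left behind runs C2, C9, C10, C5, C1, C11, the same carbons in the same order as in the reactant. C10-C9, C10-C5, C2-C11 and C11-C1 are single bonds in the reactant, and each gains double-bond character in the six-membered ring of the product. The two cyano groups end up on neighbouring ring carbons, and the chlorophenyl group stands on the ring carbon next to C9. The bonds that change all lie in the cage, with none in the chlorophenyl ring or the cyano groups. A synthetic chemist reads this as a retro-Diels-Alder reaction: ethylene leaves, and a six-membered carbon ring remains. How high is the barrier to getting there?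

Energies are electronic, at B3LYP-D3(BJ)/def2-SVP; the barrier is counted from the minimum at the reactant end of the path; each number in a solvent rests on single points at the gas-phase geometries and is set against the gas phase; 0.5 kcal/mol or less counts as about the same. The calculation finds a barrier of 28.2 kcal/mol in the gas phase for this step. In the conductor-like model acetonitrile lowers the barrier by 0.8 kcal/mol and toluene lowers it by 0.4 kcal/mol: the second counts as about the same as in the gas phase. In SMD acetonitrile lowers the barrier by 0.4 kcal/mol and toluene raises it by 0.1 kcal/mol: both count as about the same as in the gas phase. The conductor-like model and SMD lie within 0.5 kcal/mol of each other in the barrier, for each solvent. The charges are IAO charges. The labelled atoms are the ring carbons C2, C9, C10, C5, C1 and C11 and the methylene carbons C3 and C7, and at them C10-C7 and C11-C3 break, C3-C7 rises to a double bond, C10-C9, C10-C5, C2-C11 and C11-C1 gain double-bond character, and C9-C2 and C1-C5 become ring bonds of the product. Signs aside, the labelled atoms bear about as much charge at the transition state as at the reactant end of the path. Take 100 steps computed alike whose labelled atoms bear about as much charge, signs aside, at the transition state: acetonitrile in the conductor-like model lowers the barrier in 46 of them, leaves it about the same in 36 and raises it in 18; this step is among the 46 with the lower barrier; in SMD acetonitrile leaves this step's barrier about the same.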